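In the reaction as drawn, one alkyne carbon bears a hydrogen and the other a methylene group: `[N-:7]=[N+:3]=[O:6].c1cncc(C[C:4]#[CH:8])c1>>c1cncc(C[c:4]2[o:6][n:3][n:7][cH:8]2)c1`. As drawn, from left to right, this step is a 1,3-dipolar cycloaddition of nitrous oxide to an alkyne.

The first reactant, `[N-:7]=[N+:3]=[O:6]`, is an unbranched chain of three atoms, O6, N3 and N7, with N3 in the centre; the drawing places a formal positive charge on N3 and a formal negative charge on N7. The second reactant, `[CH:8]#[C:4]Cc1cccnc1`, is a terminal alkyne. C8 is its end carbon and bears the hydrogen, while the methylene group on C4 links the alkyne to a pyridine ring, at the ring carbon next but one to the ring nitrogen. The product, `c1cncc(C[c:4]2[cH:8][n:7][n:3][o:6]2)c1`, is a single molecule, and its new five-membered ring, an oxadiazole, consists of C4, O6, N3, N7 and C8. Two bonds form: O6-C4 joins the oxygen end of the chain to the alkyne carbon that bears the methylene group, and N7-C8 joins the nitrogen end of the chain to the alkyne carbon that bears the hydrogen. N3 takes no new bond. No bond breaks outright, and the product is drawn with no formal charges. The three-atom chain and the alkyne unit each become a stretch of the ring, and C4-C8, a triple bond among the reactants, is a ring bond of the product.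

Both reaction energies are taken between the separate, relaxed molecules of the two sides, the reactant side's energy being taken off the product side's; everything here is at B3LYP-D3(BJ)/def2-SVP in the gas phase, the geometries and harmonic frequencies too; the class is one in which two molecules become one; 298.15 K, every species an ideal gas at 1 atm; the entropy term means minus the temperature times the entropy of the product side less that of the reactant side, so lost entropy shows as a plus. A correction of +14.5 kcal/mol leads from this step's reaction energy of -46.1 kcal/mol in electronic energy to -31.6 kcal/mol in free energy. The entropy term alone comes to +12.2 kcal/mol: the product is one molecule where two moved and turned freely, and that motion is now vibration; the remaining +2.3 kcal/mol of the correction comes from zero-point energy and thermal enthalpy. Over all 30,148 computed steps in which two molecules become one, whatever their class, none larger than 28 non-hydrogen atoms, the corrections centre on a median of +18.1 kcal/mol, with four in five between +16.0 kcal/mol and +19.8 kcal/mol; without a class to go by, the rule by the count of molecules gives the estimate: the electronic reaction energy plus 18.1 kcal/mol, with a margin of 2.1 kcal/mol. That count is mostly of cycloadditions, though, and a whole class of any kind can lie outside its margin, often at about 15 kcal/mol. Counting this class alone, 119 steps give a median correction of +15.0 kcal/mol, four in five between +14.5 kcal/mol and +16.3 kcal/mol; the step told here stands at the lower end of that range. The class's own rule puts the reaction energy in free energy of a further step of the class at its electronic reaction energy plus 15.0 kcal/mol, margin 1.3 kcal/mol (how far that range reaches from its median: at least four in five of the counted steps stay within that margin); a margin here is on the correction alone, not on the reaction energy's own accuracy. On this step, by the count of molecules alone, -46.1 kcal/mol plus 18.1 kcal/mol gives -28.0 kcal/mol, which lies 3.6 kcal/mol from the computed -31.6 kcal/mol: outside the count's margin of 2.1 kcal/mol. The class's rule yields -46.1 kcal/mol plus 15.0 kcal/mol, that is -31.1 kcal/mol, and leaves 0.5 kcal/mol to the computed -31.6 kcal/mol: inside the class's margin of 1.3 kcal/mol; the nearer estimate is the class's.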